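Let me read the groups off the reactant. It is `C[N:3]([OH:8])[CH:7]([OH:6])[N:5](C)C`. C7 carries four groups: the hydroxyl oxygen O6 with its hydrogen H6, the dimethylamino nitrogen N5, the nitrogen N3, and one hydrogen of its own. N3 carries a methyl group and a second hydroxyl oxygen, O8. So N3 and N5 both sit on C7, and O6 and O8 are linked through C7 and N3.

The products are `C[N:3]([N:5](C)C)[CH:7]=[O:6]` and `[OH2:8]`. I compare the two sides, atom by atom. N5 now stands on N3, so N3-N5 forms and C7-N5 breaks. O8 has left N3, so N3-O8 breaks. H6 has moved from O6 to O8, so O6-H6 breaks and O8-H6 forms. O8 with the former H6 and its own hydrogen is the water. C7-O6 rises to a double bond, which leaves a formyl group on N3. That makes two bonds formed and three broken. I commit to that list.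

What is open? Where on the path does the transition state lie? How high does it stand? Does the path pass through an intermediate? Do the five bonds change together, or one after the other? Where does C7-N5 stand among them? I will follow the path from the reactant end and take these one at a time.

Energies and bond orders come in now, so I fix the terms. The level is B3LYP-D3(BJ)/def2-SVP in the gas phase and the energies are given in electronic energy, unless something else is named; a barrier is counted from the minimum at the reactant end of the path. Also, by bond order is meant the Wiberg bond order in the IAO basis, by charge the IAO charge.

I start near the beginning of the stretch. I look at H6 with its two oxygens, and at N5 with its two partners, C7 and N3. At 2% of the stretch of the path in which the bonds change the electronic energy at B3LYP-D3(BJ)/def2-SVP in the gas phase is 14.3 kcal/mol above the minimum at the reactant end of the path, with N3-N5 at 2.36 Å (bond order 0.06), O8-H6 at 1.71 Å (0.11), C7-N5 at 1.42 Å (1.02), O6-H6 at 0.98 Å (0.76), N3-O8 at 1.62 Å (0.88).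

Next I look for the top of the climb. Where is it? The transition state lies at 29% of the stretch of the path in which the bonds change. I want to place that top by the bonds as well. Judged by how far the bond changes have come, the transition state is central.

How high is it? The calculation finds a 46.5 kcal/mol barrier in electronic energy above the minimum at the reactant end of the path at B3LYP-D3(BJ)/def2-SVP in the gas phase. Right beside it stands a 53.8 kcal/mol barrier in electronic energy above the minimum at the reactant end of the path at ωB97M-V/def2-TZVP//B3LYP-D3(BJ)/def2-SVP in the gas phase.

Now I look at H6 at that top. Which of its two bonds has come further? O6-H6 and O8-H6 are about equally far along at the transition state. Then I turn to the bond that holds the dimethylamino group on carbon. How does it compare with the loss of O8 from N3? N3-O8 is further along than C7-N5 at the transition state.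

Now the shape of the path. How many stages are there? The path has a single stage.

That leaves the sequence. I go through my list bond by bond, with C7-N5 as the reference. I take the new nitrogen bond and the bond to O8. Along the path N3-N5 changes before C7-N5, and along the path N3-O8 changes before C7-N5. I take the hydrogen next. Along the path O8-H6 changes before C7-N5, and along the path O6-H6 changes before C7-N5. Do the two bonds to H6 move as a pair? Along the path O6-H6 and O8-H6 change together.

I go on beyond the top. I look again at N5 with its two partners, and at H6 with its two oxygens. At 51% of the stretch of the path in which the bonds change the electronic energy at B3LYP-D3(BJ)/def2-SVP in the gas phase is 35.3 kcal/mol above the minimum at the reactant end of the path, with N3-N5 at 1.86 Å (bond order 0.66), O8-H6 at 0.99 Å (0.75), C7-N5 at 1.53 Å (0.73), O6-H6 at 1.68 Å (0.12), N3-O8 at 2.33 Å (0.09).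

The point at 51% of that stretch is not the path's end: its energy stands 67.6 kcal/mol above the minimum at the product end of the path. The calculation gives a reaction energy of -32.3 kcal/mol in electronic energy between the minima at the two ends of the path at B3LYP-D3(BJ)/def2-SVP in the gas phase.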